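For the step `[CH:4]#[N+:9][NH-:7].C1COC(C[C:6]#[CH:5])O1>>C1COC(C[c:6]2[cH:4][n:9][nH:7][cH:5]2)O1`, how high is the barrier, how long are the forming bonds C4-C6 and N7-C5 at the transition state, and how far along is that transition state?

On first sight of the structures the forecaster thought that C4 would be the more nucleophilic end of the three-atom chain. It also thought that the side chain on the alkyne would neither conjugate with the triple bond nor polarise it strongly.

The step drawn here, read from left to right, is a 1,3-dipolar cycloaddition of a nitrile imine to an alkyne.

Partner A is `[CH:4]#[N+:9][NH-:7]`, which bears C4, N7 and N9, and partner B is `[CH:5]#[C:6]CC1OCCO1`, which bears C5 and C6.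

Two bonds form in the drawn step, C4-C6 and N7-C5. They close a ring of five atoms: C4, N9, N7, C5 and C6. C6 is the alkyne carbon that carries the methylene group, and C5 is the terminal alkyne carbon.

The forecaster judged that joining C4 to the substituted carbon C6 would be the electronically less natural pairing. It reasoned that a nucleophilic carbon end would normally prefer the terminal carbon, and that this pairing should therefore push the barrier up. Against this, the forecaster argued that partner A should distort cheaply. It also argued that the frontier gap between partner A and a simple alkyne should be small. The forecaster concluded that these two factors would hold the barrier down.

The forecaster reasoned that the step would be strongly exothermic, and that the transition state should therefore be early, with both forming bonds still long. It expected the two lengths to be close, with C4-C6 marginally the shorter. Substitution at C6 should hold C4 back, the forecaster reasoned, and that should cancel most of any lead of the carbon-carbon bond.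

Now the energies. Here the level is ωB97M-V/def2-TZVP//B3LYP-D3(BJ)/def2-SVP in the gas phase, energies are told in electronic energy and a barrier is measured from the separated molecules, save where something else is named.

The balance of the whole step comes first: it is a reaction energy that comes to -111.6 kcal/mol in electronic energy between the separate, relaxed molecules of the two sides at ωB97M-V/def2-TZVP//B3LYP-D3(BJ)/def2-SVP in the gas phase.

Next comes the price of reaching the geometry of the saddle point. The electronic distortion energy of partner A at B3LYP-D3(BJ)/def2-SVP in the gas phase, 11.2 kcal/mol, is larger than that of partner B, 6.4 kcal/mol. Set against this is an electronic interaction energy of -12.7 kcal/mol between the two distorted partners at the transition state at B3LYP-D3(BJ)/def2-SVP in the gas phase. On the frontier orbitals, the gap from the HOMO of partner B to the LUMO of partner A at B3LYP-D3(BJ)/def2-SVP, 6.2 eV, is smaller than the gap from the HOMO of partner A to the LUMO of partner B at B3LYP-D3(BJ)/def2-SVP, 7.5 eV.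

A first figure for the climb is a 5.0 kcal/mol barrier in electronic energy above the separated molecules at B3LYP-D3(BJ)/def2-SVP in the gas phase. The final figure for the climb is an 8.4 kcal/mol barrier in electronic energy above the separated molecules at ωB97M-V/def2-TZVP//B3LYP-D3(BJ)/def2-SVP in the gas phase. The blind forecast of 10.0 kcal/mol for the barrier in electronic energy above the separated molecules at ωB97M-V/def2-TZVP//B3LYP-D3(BJ)/def2-SVP in the gas phase proved 1.6 kcal/mol too high, which counts as a hit.

Now the geometry of the saddle point, a true one with a single imaginary frequency of 414i cm-1. At the carbon end of the partner A chain, the optimised structure has C4-C6 measuring 2.29 Å at the transition state. The forecast of 2.28 Å for C4-C6 proved 0.01 Å too short, which counts as a hit.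

At the nitrogen end of that chain, the same structure has N7-C5 measuring 2.43 Å. The forecast of 2.33 Å for N7-C5 proved 0.10 Å too short, which counts as a hit.

For comparison, the path ends with C4-C6 measuring 1.42 Å at the product end of the path and N7-C5 measuring 1.36 Å.

How far along is the saddle point? Charges are IAO charges and bond orders are Wiberg bond orders in the IAO basis, at B3LYP-D3(BJ)/def2-SVP. The new bonds carry a C4-C6 bond order of 0.24 at the transition state and an N7-C5 bond order of 0.21. The bonds already present in the two partners stand at an N9-N7 bond order of 1.48, a C4-N9 bond order of 2.12 and a C6-C5 bond order of 2.63. In terms of progress, the two forming bonds have made 17% of their change in bond order on average. The blind forecast that the transition state would be early holds: the saddle point is early.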